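`FC(F)(F)[S@:8]([S:3][CH3:6])=[O:7]`

A trifluoromethyl group sits on S8 and a methyl group on S3 in the reaction `FC(F)(F)[S@:8]([S:3][CH3:6])=[O:7]>>[CH2:6]=[S:3].FC(F)(F)[S:8][OH:7]`. The step drawn here, read from left to right, is a syn elimination of a thiosulfinate over five centres, giving a thiocarbonyl compound and a sulfenic acid. In the reactant, S8 is also bonded to S3 and doubly to O7, with a defined configuration as drawn. C6 is the methyl carbon, and H6 is one of its three hydrogens. Two separate molecules stand on the product side. One is the thiocarbonyl compound, in which C6 is a methylene end attached to S3, and S3 carries no further group. The other is the sulfenic acid, in which O7 carries the former H6 and S8 bears the trifluoromethyl group. H6 passes from C6 to O7: H6-O7 is the new bond and H6-C6 is lost. S3-S8 breaks. C6-S3 rises to a double bond. S8-O7 drops to a single bond. The energies are electronic, in the gas phase; both levels are run on one set of geometries, from B3LYP-D3(BJ)/def2-SVP; reaction energies are differences between the separate, relaxed molecules of the two sides. The reaction energy of this step is 16.6 kcal/mol at B3LYP-D3(BJ)/def2-SVP, 21.4 kcal/mol at ωB97M-V/def2-TZVP, a shift of +4.8 kcal/mol. For this class (83 counted steps), the same change of level shifts the reaction energy by +4.9 kcal/mol in the median, by +2.8 kcal/mol to +6.3 kcal/mol in eight of ten; among those counted, this step lies inside that span. With a further step of this class in hand, the reaction energy at ωB97M-V/def2-TZVP is estimated as the one at B3LYP-D3(BJ)/def2-SVP plus 4.9 kcal/mol, with a margin of 2.1 kcal/mol, that span's farthest reach from its median; the margin is on the shift between the two levels alone, not on how accurate either level is. For this step the rule yields 16.6 kcal/mol plus 4.9 kcal/mol, that is 21.5 kcal/mol; the value computed at ωB97M-V/def2-TZVP is 21.4 kcal/mol; 0.1 kcal/mol apart, inside the margin.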